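`C/[N:4]=[N+:7](\C)[N-:9]C(=O)C(F)(F)F.C1[CH:6]=[CH:2]1>>C[N:4]1[N:7](C)[N:9](C(=O)C(F)(F)F)[C@H:2]2C[C@@H:6]12`

`CC(=O)[N-:9]/[N+:7](C)=[N:4]/C.C1[CH:6]=[CH:2]1>>CC(=O)[N:9]1[N:7](C)[N:4](C)[C@@H:6]2C[C@H:2]12`

One class holds both reactions shown: taken from left to right as drawn, either one is a 1,3-dipolar cycloaddition of an azimine to an alkene.

Single change between the two structures: the trifluoroacetyl member has a trifluoroacetyl group where the acetyl member has an acetyl group. The carbon attached to the carbonyl carbon carries three fluorines in the first and three hydrogens in the second. Left-hand side of each reaction: two separate molecules. One is the azimine, a chain N4, N7, N9 with a methyl group on N4 and one on N7; N4 is drawn double-bonded to N7, N7 has the formal plus charge and N9 the formal minus charge. The other is the alkene, a three-membered ring of C2, C6 and a methylene carbon, with C6-C2 drawn double. Right-hand side of each: one neutral molecule, with a five-membered ring of N4, N7, N9, C2 and C6 fused to the three-membered ring at C6-C2. Two bonds form in both reactions: N4-C6 and N9-C2. N4-N7 drops to a single bond, and C6-C2 drops to a single bond. The formal charges on N7 and N9 are gone. Position of the changed group: bonded through its carbonyl carbon to N9 on both sides, directly on an atom whose bonds change.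

Reactants and products keep the structures optimised at B3LYP-D3(BJ)/def2-SVP, where their harmonic frequencies are computed as well; reaction energies are ranked with their signs, the more negative being the lower, and not ranked at 1.0 kcal/mol or less apart; both reaction energies are defined alike: the difference between the separate, relaxed molecules of the two sides, with the left-hand side subtracted; the level B3LYP-D3(BJ)/def2-SVP and the gas phase are common to the four reaction energies; each free energy is that of ideal gases at 1 atm and 298.15 K; a product that is one molecule has less free motion than the two reactants had, and only the free energy counts that loss of entropy.

In electronic energy the trifluoroacetyl member shows a reaction energy of -64.1 kcal/mol, the acetyl member one of -69.7 kcal/mol; the two differ by 5.6 kcal/mol, with the acetyl member the lower.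

In free energy the reaction energy of the trifluoroacetyl member is -44.9 kcal/mol and that of the acetyl member -50.9 kcal/mol; the two differ by 6.0 kcal/mol, with the acetyl member the lower.

The acetyl member's reaction energy less the trifluoroacetyl member's equals the energy of an exchange on paper, in which the acetyl member's reaction runs forwards and the trifluoroacetyl member's backwards.

The trifluoroacetyl member's reaction energy shifts by +19.2 kcal/mol between electronic energy and free energy; the acetyl member's shifts by +18.8 kcal/mol; with its sign, the difference is -5.6 kcal/mol before and -6.0 kcal/mol after the change, 0.4 kcal/mol apart.

From 214 reactions of this class 289 pairs were formed and counted: a reaction energy shifts by 19.2 kcal/mol in the median, a difference by 0.6 kcal/mol (sizes only); eight in ten differences change by 1.0 kcal/mol at most; a lower member is named in electronic energy in 224 pairs; in free energy that member stays lower in 208, gives way in none, and the call is too close in 16; this pair is part of that count.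

For a pair of the class that was not counted, estimate the difference in free energy by the one in electronic energy; eight times out of ten the two lie within 1.0 kcal/mol; in 208 of the 224 ranked pairs the lower member stays the same; for a single reaction energy the median shift is 19.2 kcal/mol, two times the difference's 0.6 kcal/mol or more; the 1.0 kcal/mol reflects how the differences scatter, not how accurate the harmonic treatment is.

This pair: a change of 0.4 kcal/mol in the difference, within the 1.0 kcal/mol that covers eight pairs in ten; and the acetyl member keeps the lower reaction energy from electronic energy to free energy.

How often such an estimate holds was counted on some computed cases of the class; for further cases it may hold less often.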